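Question: what is "the barrier" of the step `CC(C)C[C:7]#[C:3][CH2:8][N+:4](C)(C)[O-:6]>>CC(C)C[C:7](=[C:3]=[CH2:8])[O:6][N:4](C)C`, given that one saddle point can carry several numbers under that name?

Answer: C8 is a methylene carbon between C3, one end of the alkyne, and N4, the cationic nitrogen, which also bears two methyl groups and the anionic oxygen O6. C7, the other end of the alkyne, bears an isobutyl group. In the same step, C7-O6 forms and C8-N4 breaks, and O6 stays on N4. C3-C8 rises to a double bond, and C7-C3, triple on the left, is double on the right. The formal charges on N4 and O6 are gone in the product. The step drawn here, read from left to right, is a [2,3] shift of propargylamine N-oxides to O-allenyl hydroxylamines.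

Three questions stay open. From which point on the path is the barrier counted? How far does the number move when the energy of the same geometries comes from another level? What happens to it in a continuum medium?

Each answer needs a reference. Here the level is ωB97M-V/def2-TZVP//B3LYP-D3(BJ)/def2-SVP in the gas phase, energies are told in electronic energy and a barrier is measured from the reactant at its lowest located minimum, save where something else is named. The calculation assigns the saddle point a barrier of 23.7 kcal/mol at ωB97M-V/def2-TZVP//B3LYP-D3(BJ)/def2-SVP in the gas phase, in electronic energy, above the reactant at its lowest located minimum.

Now the starting point of the count. The path has a starting point of its own, the minimum at its reactant end. From that zero, the same saddle point has a barrier of 21.6 kcal/mol at ωB97M-V/def2-TZVP//B3LYP-D3(BJ)/def2-SVP in the gas phase, in electronic energy, above the minimum at the reactant end of the path.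

The second question concerns the level of theory. With the saddle point and the minima on both sides kept as optimised at B3LYP-D3(BJ)/def2-SVP, the barrier in electronic energy above the reactant at its lowest located minimum in the gas phase comes to 13.5 kcal/mol at B3LYP-D3(BJ)/def2-SVP, 25.9 kcal/mol at M06-2X/6-311+G(d,p), 26.6 kcal/mol at M06-2X/def2-TZVP, 19.6 kcal/mol at ωB97X-D/def2-SVP and 23.7 kcal/mol at ωB97M-V/def2-TZVP. Shift by shift, in electronic energy in the gas phase, the change from B3LYP-D3(BJ)/def2-SVP to M06-2X/6-311+G(d,p)//B3LYP-D3(BJ)/def2-SVP raises the barrier, counted from the reactant at its lowest located minimum, by 12.4 kcal/mol. Next, in electronic energy in the gas phase, the change from B3LYP-D3(BJ)/def2-SVP to M06-2X/def2-TZVP//B3LYP-D3(BJ)/def2-SVP raises the barrier, counted from the reactant at its lowest located minimum, by 13.1 kcal/mol. Likewise, in electronic energy in the gas phase, the change from B3LYP-D3(BJ)/def2-SVP to ωB97X-D/def2-SVP//B3LYP-D3(BJ)/def2-SVP raises the barrier, counted from the reactant at its lowest located minimum, by 6.1 kcal/mol.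

The third question brings in four continuum media. In the first case, the barrier, counted from the reactant at its lowest located minimum, rises by 5.0 kcal/mol on the way from the gas phase into a conductor-like polarizable continuum model of acetonitrile, at B3LYP-D3(BJ)/def2-SVP, in electronic energy. In the second, the barrier, counted from the reactant at its lowest located minimum, rises by 3.1 kcal/mol on the way from the gas phase into the SMD (solvation model based on density) continuum model of acetonitrile, at B3LYP-D3(BJ)/def2-SVP, in electronic energy. In the third, the barrier, counted from the reactant at its lowest located minimum, rises by 2.8 kcal/mol on the way from the gas phase into a conductor-like polarizable continuum model of toluene, at B3LYP-D3(BJ)/def2-SVP, in electronic energy. In the fourth, the barrier, counted from the reactant at its lowest located minimum, rises by 1.6 kcal/mol on the way from the gas phase into the SMD (solvation model based on density) continuum model of toluene, at B3LYP-D3(BJ)/def2-SVP, in electronic energy.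

The step ends at the allene `C=C=C(CC(C)C)ON(C)C`. The path has a reaction energy of -19.4 kcal/mol at B3LYP-D3(BJ)/def2-SVP in the gas phase, in electronic energy, between the minima at the two ends of the path. The step has a reaction energy of -13.9 kcal/mol at ωB97M-V/def2-TZVP//B3LYP-D3(BJ)/def2-SVP in the gas phase, in electronic energy, between the minima at the two ends of the path.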